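A benzene ring bearing fluorine sits on one reacting carbon and a thiophene ring on another, as you can read straight off the reaction: `Fc1ccccc1[C:3]#[N+:6][S-:9].c1csc([C:8]#[CH:2])c1>>Fc1ccccc1-[c:3]1[n:6][s:9][c:8](-c2cccs2)[cH:2]1`. As drawn, from left to right, this step is a 1,3-dipolar cycloaddition of a nitrile sulfide to an alkyne.

What is the left-hand molecule? It is `Fc1ccccc1[C:3]#[N+:6][S-:9]`, the nitrile sulfide: C3 is joined to N6 by a triple bond, N6 carries a formal positive charge, and S9, at the end of the chain, carries a formal negative charge. What stands on C3? A benzene ring, attached directly, with a fluorine atom on the ring carbon next to the point of attachment. N6 and S9 bear no other group. And the other molecule? It is `[CH:2]#[C:8]c1cccs1`, an alkyne with the triple bond C2-C8. C8 bears a thiophene ring, joined through the ring carbon next to its sulfur, and C2 is the terminal carbon, bearing one hydrogen.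

Now, which atoms meet? The labels tell you: C3 pairs with C2, and S9 pairs with C8. Two bonds form, C3-C2 and S9-C8, and no bond breaks. Which bonds change in another way? C3-N6 and C2-C8, each drawn as a triple bond in its reactant, are drawn as ring bonds in the product. What is new in that product, `Fc1ccccc1-[c:3]1[cH:2][c:8](-c2cccs2)[s:9][n:6]1`? A five-membered ring of C3, N6, S9, C8 and C2: C3 now bears the fluorinated ring, C8 the thiophene ring and C2 its hydrogen, and N6 and S9 carry no formal charge.

Geometries from B3LYP-D3(BJ)/def2-SVP; on them electronic energies in the gas phase, barriers from the separated molecules. The barrier of this step: 7.1 kcal/mol at B3LYP-D3(BJ)/def2-SVP; 11.6 kcal/mol at ωB97M-V/def2-TZVP; the move, +4.5 kcal/mol. Its class, 298 steps computed alike, has a median of +3.9 kcal/mol for that change, with eight of ten from +3.2 kcal/mol to +5.3 kcal/mol: this step lies inside that span. In eight of ten or more of these steps the class's median, added to the barrier at B3LYP-D3(BJ)/def2-SVP, gave the barrier at ωB97M-V/def2-TZVP to within 1.4 kcal/mol: on a next step of the class computed alike allow for that much. On this step itself 7.1 kcal/mol with the median added gives 11.0 kcal/mol, 0.6 kcal/mol from the 11.6 kcal/mol at ωB97M-V/def2-TZVP: within that allowance.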